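`CC(C)[C:6]#[N+:3][O-:4].FC(F)(F)[C:9]#[CH:2]>>CC(C)[c:6]1[n:3][o:4][cH:2][c:9]1C(F)(F)F`

`CC(C)[C:6]#[N+:3][O-:4].c1ccc([C:9]#[CH:2])nc1>>CC(C)[c:6]1[n:3][o:4][cH:2][c:9]1-c1ccccn1`

As drawn, from left to right, either reaction is a 1,3-dipolar cycloaddition of a nitrile oxide to an alkyne.

Same in both: the dipole and the reacting atoms. The nitrile oxide `CC(C)[C:6]#[N+:3][O-:4]` has an isopropyl group on C6, and C6 is triple-bonded to N3. N3 carries the positive charge, and O4, bonded to N3, carries the negative one. The partner is a terminal alkyne with the triple bond C9-C2 and a hydrogen on C2. In the trifluoromethyl member and the 2-pyridyl member alike, two new bonds form: C6-C9 and O4-C2. As drawn, no bond breaks; C6-N3, N3-O4 and C9-C2 remain as bonds of the product ring.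

The one change is the group on C9. In the trifluoromethyl member, that group is a carbon bearing three fluorines. In the 2-pyridyl member, it is a pyridine ring attached through the carbon next to its ring nitrogen. Either way, the group sits directly on a reacting atom. C9 is one end of the new bond C6-C9.

Each product is an isoxazole, a ring of five atoms running O4, N3, C6, C9, C2. The isopropyl group stays on C6 and the varied group stays on C9.

Gaps of 1.0 kcal/mol or less are left uncalled; the two barriers have the same kind of zero: the separated molecules; both media use one set of geometries, optimised in the gas phase; the numbers compared are electronic energies at B3LYP-D3(BJ)/def2-SVP.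

In the gas phase the barrier is 4.7 kcal/mol for the trifluoromethyl member and 7.5 kcal/mol for the 2-pyridyl member: the two lie 2.8 kcal/mol apart, and the trifluoromethyl member has the lower barrier.

The barriers in a conductor-like polarizable continuum model of toluene are 6.4 kcal/mol for the trifluoromethyl member and 9.5 kcal/mol for the 2-pyridyl member; the trifluoromethyl member's is the lower by 3.1 kcal/mol.

Between the gas phase and the conductor-like model of toluene the two barriers move by +1.7 kcal/mol (the trifluoromethyl member) and +2.0 kcal/mol (the 2-pyridyl member): the gap (the 2-pyridyl member's barrier less the trifluoromethyl member's) goes from +2.8 kcal/mol to +3.1 kcal/mol and so moves by 0.3 kcal/mol.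

For the 342 pairs counted in this class, which 234 reactions make up, a single barrier moves by a median of 1.1 kcal/mol, the gap of a pair by a median of 0.2 kcal/mol, signs left aside; eight of ten gaps stay within 0.5 kcal/mol; taken over the 180 pairs whose gap is called in the gas phase: the same order in the conductor-like model of toluene in 162, the other order in none, too close to call in 18; the class's count takes in this pair too.

If a further pair of this class is in question, the gap in the conductor-like model of toluene is usually found within 0.5 kcal/mol of the gap in the gas phase; a barrier by itself moves by 1.1 kcal/mol in the median, at least twice as far as a gap (0.2 kcal/mol); the 0.5 kcal/mol comes from the spread of the gaps' moves and says nothing of the error of the continuum model.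

The gap of this pair moves by 0.3 kcal/mol, which lies within the 0.5 kcal/mol that covers eight cases of ten; the trifluoromethyl member has the lower barrier in the gas phase and in the conductor-like model of toluene alike: the order holds.

How often such an estimate holds was counted on some computed cases of the class; for further cases it may hold less often.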